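On the board we have `C/[C:7](O)=[C:3](\N)[C:6](O)=[O:9]>>C[C:7]1(O)[O:9][C:6](O)=[C:3]1N`, which we call the first reaction, and `O=C1C[CH:5]=[CH:4][NH:10]1>>O=C1C[CH2:5][C-:4]=[NH+:10]1`, which we call the second reaction. Labels stand on the atoms whose bonds change, and we keep to those labels throughout.

We begin with the first reaction and read what goes in. The starting molecule, `C/[C:7](O)=[C:3](\N)[C:6](O)=[O:9]`, is an open chain. C7 carries a methyl group and a hydroxyl group and is joined to C3 by a double bond. C3 carries an amino group and, on its other side, the carboxylic acid carbon C6. C6 holds a hydroxyl group of its own and the carbonyl oxygen O9. Walking along the chain we pass C7, C3, C6 and O9: a carbon-carbon double bond, a single bond, a carbon-oxygen double bond. While we are here we count the bonds to hydrogen. There are three in the methyl group, two in the amino group, one in the hydroxyl group on C7 and one in the hydroxyl group on C6, seven altogether.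

Now the two ends of the chain meet. C7-O9 forms. C3-C7 drops to a single bond, C6-C3 rises to a double bond, and C6-O9 drops to a single bond. The drawing has one bond that forms and none that breaks. The product, `C[C:7]1(O)[O:9][C:6](O)=[C:3]1N`, is a ring of four atoms, three carbons and one oxygen. C7 now has four single bonds: to the methyl group, to the hydroxyl group, to C3 and to O9. The double bond lies inside the ring between C6 and C3, with the amino group still on C3 and the hydroxyl group still on C6. All seven hydrogens sit on the atoms where they started. At the saddle point the reacting atoms form a ring of four.

The level is ωB97M-V/def2-TZVP on geometries from B3LYP-D3(BJ)/def2-SVP in the gas phase throughout; each barrier is counted from the minimum at the reactant end of the path. Temperature 298.15 K; zero-point and thermal terms from a frequency calculation at B3LYP-D3(BJ)/def2-SVP. The barrier of the first reaction, kind by kind, in kcal/mol: 55.3 (electronic energy), 54.0 (with zero-point energy), 53.9 (enthalpy), 54.3 (free energy, harmonic, 1 atm), 54.2 (free energy, low modes after Grimme, 1 M).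

The second reaction starts from `O=C1C[CH:5]=[CH:4][NH:10]1`, a ring of five atoms. Going round it we meet a carbonyl carbon with its oxygen outside the ring, a methylene group, C5, C4 and N10, which closes back onto the carbonyl carbon; the molecule is a cyclic amide, a lactam. C5 and C4 share a double bond and each carries one hydrogen; the one on C4 is H4. N10 carries a hydrogen too. We count the bonds to hydrogen here as well. There are two in the methylene group, one on C5, one on C4 and one on N10, five altogether.

Here a hydrogen travels. C4-H4 breaks and C5-H4 forms: H4 leaves C4 for its neighbour C5. C5-C4 drops to a single bond, and C4-N10 rises to a double bond. In the product, `O=C1C[CH2:5][C-:4]=[NH+:10]1`, C5 is a second methylene group, C4 has no hydrogen and bears a formal negative charge, and N10, keeping its hydrogen, bears a formal positive charge. The ring of five atoms is kept, and no atom joins or leaves it. At the saddle point three of the four named atoms form a ring, and a bond that changes lies outside it.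

From electronic energy to free energy, the second reaction's barrier in kcal/mol reads 59.6 (electronic energy), 56.7 (zero-point energy added), 56.6 (enthalpy), 56.8 (free energy, harmonic, 1 atm), 56.8 (free energy, low modes after Grimme, 1 M). From 1 atm to 1 M neither free-energy barrier moves: in each reaction one species becomes one saddle point. What is left of the last step once the standard state is set aside, -0.1 in the first reaction and 0.0 kcal/mol in the second, is the low modes' treatment after Grimme.

Now we stand back and set the two drawings next to each other. Both begin with a carbon-carbon double bond next to a nitrogen, and both shift double bonds along a chain of neighbouring atoms. Both keep every atom: one molecule is written on the left of each arrow and one on the right. The differences are plain as well. The acid is open and ends as a ring of four atoms; the lactam is a ring of five atoms at the start and at the end. The acid's product is drawn without formal charges; the lactam's product carries a pair of them. The acid makes a carbon-oxygen bond between heavy atoms; the lactam hands a hydrogen from one carbon to the next.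

Reading the changing bonds off the two drawings, in the second reaction a hydrogen is among the atoms whose bonds form or break, in the first reaction none is; both start from one molecule and end as one. Between the ring closure and the hydrogen shift, the second reaction's barrier is the higher in both: by 4.3 kcal/mol in electronic energy and by 2.6 kcal/mol in free energy (low modes after Grimme, 1 M), a gap narrower by 1.7 kcal/mol. Now the hydrogen shift beside the ring closure: zero-point energy shifts the second reaction's barrier by -2.9 and the first reaction's by -1.3 kcal/mol; 1.6 kcal/mol lies between the two steps, and the lower one is the second reaction's. We counted the bonds to hydrogen off the drawings, and in the computed spectra above 2,500 cm-1 the first reaction has seven modes in the reactant and seven at the saddle point, the second five and four; in both the first count equals the number of bonds to hydrogen atoms. For the acid and for the lactam in turn, the modes above 2,500 cm-1 move the first reaction's barrier by +0.7 and the second's by -4.7 kcal/mol: the second reaction's part is the lower by 5.4 kcal/mol; all other modes together move the first's by -2.0 and the second's by +1.8 kcal/mol. Looking beyond our two molecules, as in 79 of 100 pairs of this kind, the reaction with a hydrogen among the atoms whose bonds form or break has the lower zero-point step. The modes above 2,500 cm-1 are the stretches of the bonds to hydrogen; in the second reaction the one such bond that breaks has no stretch of that kind at the saddle point: it has become the motion over the barrier, which carries no zero-point energy: so the second reaction's barrier with zero-point energy falls. The four-membered closure has its relatives among the computed reactions: among the 2,894 reactions from one molecule with no hydrogen among the atoms whose bonds form or break, whose changing bonds close a ring of four, the zero-point step has a median of -1.9 and its first and last tenth at -3.3 and -0.8 kcal/mol: the first reaction's, -1.3 kcal/mol, lies between these two tenths. Carbon-to-carbon hydrogen shifts form a family of their own, and the second reaction's zero-point step, -2.9 kcal/mol, lies between the first and the last tenth of the 830 reactions from one molecule, where a hydrogen goes from carbon to carbon: median -3.7, first and last tenth -5.2 and -2.7 kcal/mol.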